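Note to self, start from the drawing: `CCC[N+:7]([BH3-:9])=[CH2:1]>>CCC[N:7]([BH2:9])[CH3:1]`. N7 carries a propyl chain, a methylene end (C1) through a double bond, and B9 through a single bond, and it bears the formal positive charge; B9 holds three hydrogens, H9 among them, and bears the formal negative charge. As drawn, from left to right, this step is a hydride shift from boron to carbon in the Lewis adduct of a borane and an imine. The step starts from the Lewis adduct of the borane and the imine, and the B-N bond stays; the saddle point and the path are computed here for that adduct alone, in the gas phase. B9 and C1 are both bonded to N7, so the two ends of the shift stand one atom apart. H9 passes from B9 to C1: B9-H9 breaks and H9-C1 forms, and C1-N7 drops to a single bond. In the product C1 is a methyl group on N7, B9 has two hydrogens and three neighbours in all, and neither N7 nor B9 carries a formal charge. Barriers are heights above the reactant at its lowest located minimum; no structure was relaxed in a solvent model: each such model acts on the gas-phase geometries as they are; all barriers rest on electronic energies from B3LYP-D3(BJ)/def2-SVP. This step's barrier is 30.3 kcal/mol in the gas phase and 31.8 kcal/mol in a conductor-like polarizable continuum model of toluene: a change of +1.5 kcal/mol. Taking the 108 counted steps of the class together, eight of ten shifts lie from +1.0 kcal/mol to +1.8 kcal/mol, around a median of +1.4 kcal/mol; this step is one of the counted; it lies within that span. When a further step of the class is taken up, add 1.4 kcal/mol to the value in the gas phase, and the result estimates that step's barrier in the conductor-like model of toluene, plus or minus 0.4 kcal/mol, the span's greatest distance from the median; the margin speaks of the shift alone and leaves open whether the continuum model is right. On the present step 30.3 kcal/mol plus 1.4 kcal/mol comes out at 31.7 kcal/mol; the calculation in the conductor-like model of toluene gives 31.8 kcal/mol, a distance of 0.1 kcal/mol, inside the margin; without the 1.4 kcal/mol of the rule the gap is 1.5 kcal/mol.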